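How high is the barrier for this step? Before we reach any number, let us look at the drawing together.

`[Pd:3](<-[P:1](C(C)(C)C)(C(C)(C)C)C(C)(C)C)([Br:5])[C@H:6]([CH2:4]c1ccccc1[C@H]1SCC(N1CCN1CCCCC1)=O)C(OC)=O>>[PdH:3]<-1([Br:5])(<-[CH:4](=[CH:6]1C(OC)=O)c1ccccc1[C@@H]1N(CCN2CCCCC2)C(CS1)=O)<-[P:1](C(C)(C)C)(C(C)(C)C)C(C)(C)C`

The step is the loss of a beta hydrogen from a palladium alkyl to the metal. Where do the numbers in this walk come from? The neural network potential OrbMol v2 produced the energies and geometries. Now read the start, beginning at the metal. At the start Pd3 bears tri-tert-butylphosphine and bromide. Its third partner is the alkyl carbon C6, which carries a methyl ester and is bonded to C4. C4 carries H4 and a benzene ring. On the neighbouring ring position sits a thiazolidinone ring, with a sulfur and a carbonyl, and from its nitrogen an ethylene chain runs to a piperidine ring. These outer groups keep all their bonds through the step, and the action stays around the metal. By the drawing, Pd3-H4 forms, and C4-H4 breaks; C4 joins Pd3 as part of the bound alkene. On the far side of the drawing, Pd3 therefore holds the former H4, Br5, P1 and the alkene, with the ester still on C6 and the benzene ring still on C4.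

The drawing leaves three questions open. Does H4 already touch the metal before the step begins? At the start H4 and C4 are held by Pd3 in an agostic contact that is not drawn. How do the partners sit around Pd3? On Pd3, C6 lies opposite P1 at the start and the former H4 opposite Br5 at the end; forms with the ligands rearranged were not examined. And how do the ester and the benzene ring stand on the new alkene? At the end the two groups on the bound alkene stand on opposite sides of the double bond.

Now for the shape, following the hydrogen first. At the outset C4-H4 is 1.22 Å, at the top 1.65 Å, and at the outset Pd3-C4 is 2.27 Å, at the top 2.24 Å. Pd3-H4 is 1.54 Å at the top and 1.51 Å at the finish, and the angle C4-H4-Pd3 is 89° at the top and 71° at the finish. Then follow the carbon framework as the alkyl turns into the alkene. Pd3-C6 is 2.05 Å at the outset, 2.16 Å at the top and 2.30 Å at the finish, and C6-C4 is 1.48 Å at the outset, 1.41 Å at the top and 1.37 Å at the finish. The two partners that stay on the metal complete the picture. Pd3-Br5 goes from 2.45 Å through 2.50 Å at the top to 2.55 Å, and at the top Pd3-P1 measures 2.34 Å; it is 2.39 Å at the outset and 2.30 Å at the finish.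

That leaves the energy. OrbMol v2 aims to copy ωB97M-V/def2-TZVPD; a small network taught at that level on similar steps corrected its electronic energies. With those values in hand, we can return to the opening question. The zero is the first minimum, in gas-phase electronic energy. The path from start to end crosses a saddle point 2.3 kcal/mol above the start. The barrier is that of a single initial conformer. The end lies at 0.3 kcal/mol against the start, which counts as level. Two cautions go with these figures. In one direction, forward or back, the barrier is near the error of the method. Zero-point energy is missing from the electronic energies, and a hydrogen moves in this step. One last limit applies to the whole picture. The earlier and later steps of the cycle were not calculated.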